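Note to self: work this one through from the drawing, with no peeking at energies. The groups come first, as drawn in `CCC[C:1]1([C:6](=[O:5])[N-:7][Cl:8])CC1>>CCC[C:1]1([N:7]=[C:6]=[O:5])CC1.[Cl-:8]`. The starting anion holds a three-membered ring and a propyl chain. Both belong to C1, which also carries the carbonyl carbon C6. C6 has O5 and the negatively charged N7 on it, and N7 carries Cl8.

As drawn, from left to right, this step is a Hofmann rearrangement of an N-haloamide anion to an isocyanate and a halide ion.

Now the bookkeeping. C1-N7 forms, C1-C6 breaks and N7-Cl8 breaks. C6-N7 rises to a double bond. The ring carbon C1 has to leave C6 and end up on N7, while the chlorine departs as a chloride ion. Open questions: does the chlorine leave on its own, with an intermediate in between, or does a single passage carry all of this? How long are the three bonds at the top of the path, and how far has each come?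

The path runs in one stage, through a transition state with a single imaginary frequency of 409i cm-1. The optimised structure there has C1-N7 at 2.04 Å and C1-C6 at 1.64 Å and N7-Cl8 at 2.43 Å at the transition state. The reactant end of the same path has an N7-Cl8 distance of 1.82 Å at the reactant end of the path and a C1-C6 distance of 1.53 Å.

By bond order is meant the Wiberg bond order in the IAO basis, by charge the IAO charge, at B3LYP-D3(BJ)/ma-def2-SVP (with p functions on hydrogen). N7-Cl8 has made 65% of its change in bond order at the transition state, while C1-N7 has made 27% of its change in bond order and C1-C6 has made 30% of its change in bond order. Along the path C1-N7 lags behind N7-Cl8, and along the path C1-C6 lags behind N7-Cl8.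

Where does the structure lie between the two ends? The saddle point is central, and on average the three forming and breaking bonds stand at 41% of their change in bond order at the transition state.

What happens to the charge on the two atoms of the breaking bond? The chlorine end has -0.15 e on Cl8 at the reactant end of the path and then -0.73 e on Cl8 at the transition state. The nitrogen end has -0.54 e on N7 at the reactant end of the path and then -0.33 e on N7 at the transition state.

Only now the energies: how high is the climb, and where does the step end? The setting, unless another is named: electronic energy, B3LYP-D3(BJ)/def2-TZVP//B3LYP-D3(BJ)/ma-def2-SVP (with p functions on hydrogen), a conductor-like polarizable continuum model of water, with a barrier measured from the reactant at its lowest located minimum; the geometries were optimised in that medium too. The climb comes out as a 15.0 kcal/mol barrier above the reactant at its lowest located minimum, in electronic energy at B3LYP-D3(BJ)/def2-TZVP//B3LYP-D3(BJ)/ma-def2-SVP (with p functions on hydrogen) in a conductor-like polarizable continuum model of water. For the whole step, the calculation has a reaction energy that comes to -39.7 kcal/mol between the separate, relaxed molecules of the two sides, in electronic energy at B3LYP-D3(BJ)/def2-TZVP//B3LYP-D3(BJ)/ma-def2-SVP (with p functions on hydrogen) in a conductor-like polarizable continuum model of water.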